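Faced with `c12c([c:5](/[CH:6]=[C:7]3\SC(N(C3=O)CC)=S)[cH:8]oc1c(cc(Cl)c2)Cl)=O.[CH3:3]>>C1(=S)N(C(/[C:7](S1)=[CH:6]/[C:5]1[C@@H:8]([CH3:3])Oc2c(cc(cc2Cl)Cl)C1=O)=O)CC`, the forecaster thought of a match of partners: a mildly nucleophilic methyl radical should suit the electron-poor carbon C8. The drawing shows an addition of a small carbon radical to a carbon of a six-membered aromatic ring. The six-membered ring holds C5 and C8, with the ring oxygen bonded to C8; C5 carries C6, and C6 is double-bonded to C7 of the five-membered ring. As drawn, one bond forms, C8-C3, and C5-C8 falls to a single bond.

Two things have to be known: what the addition costs, and how far apart C8 and C3 stand at the transition state. What can a reader of structures say on each?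

The forecaster reasoned that the ketone and the exocyclic alkene would polarize C8. It expected the unpaired electron to land on C5. From there it should spread into the ring ketone and across C6 and C7 into the five-membered ring. The forecaster concluded that this delocalization would make the addition strongly exothermic, with an early transition state. The ring oxygen should offset the pull on C8 slightly, and the loss of aromatic character should cost little as well. What then would make up the barrier? The forecaster expected almost all of the free-energy barrier to be entropic, from the loss of translational and rotational entropy as two species become one. And the forming bond? An early transition state should have a long C8-C3 distance, with C8 only beginning to pyramidalize and the methyl group only slightly bent.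

These questions now need numbers. The scale is gas-phase free energy (298 K and 1 atm, low modes after Grimme), from the isolated molecules. Coordinates and energies were obtained with OrbMol v2, a neural network potential.

What does the step release overall? It carries a -26.7 kcal/mol reaction energy between the isolated, relaxed molecules of the two sides. And what does it cost to reach the transition state? The computation shows a 13.6 kcal/mol barrier. The blind forecast of 12.0 kcal/mol for the barrier proved 1.6 kcal/mol too low. One starting conformer stands behind the barrier.

Which other bonds have to be looked at? The ring bond C5-C8 is one: the optimised structures show C5-C8 of length 1.35 Å at the path's start, a C5-C8 distance of 1.37 Å at the saddle point and a C5-C8 distance of 1.50 Å at the path's product end. What of the exocyclic link? The drawn structures show C6-C5 single and C7-C6 double on both sides, so only the lengths can tell. For C6-C5 the computation gives C6-C5 at 1.46 Å at the reactant end of the path, a C6-C5 distance of 1.45 Å at the saddle and a C6-C5 distance of 1.37 Å at the product end. Its partner C7-C6 shows a C7-C6 separation of 1.34 Å at the start of the path, a C7-C6 distance of 1.34 Å at the saddle point and a C7-C6 distance of 1.40 Å at the product end.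

The forming bond remains. C8-C3 stands at a C8-C3 distance of 1.52 Å in the path's last minimum and at a C8-C3 distance of 2.36 Å in the transition state. The guess of 2.33 Å for C8-C3 lay 0.03 Å too short. The potential was built to copy ωB97M-V/def2-TZVPD. To agree with DFT on steps of this kind, the energy of the separated reactants was raised by four tenths of a kcal/mol.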